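`CC[N:3]1C[CH2:7]1`

Two bonds change in this step: C7-H7 breaks and N3-H7 forms. The reactant `CC[N:3]1C[CH2:7]1` is a three-membered ring of one nitrogen and two carbons, with an ethyl group on N3. C7 is a ring carbon bonded directly to N3, so H7 passes between two atoms that are already joined to each other. In the product `CC[NH+:3]1C[CH-:7]1` the ring is still drawn closed; N3 now has four substituents and a formal positive charge, and C7, left with one hydrogen, has a formal negative charge. The whole change is written as `CC[N:3]1C[CH2:7]1>>CC[NH+:3]1C[CH-:7]1`. A neutral molecule thus becomes a species with two opposite formal charges on neighbouring ring atoms, and no other bond of the skeleton is redrawn.

What the drawing leaves open is the energy. How high does the saddle point lie for this shift of H7 from C7 to N3? How high does the charge-separated product lie against the amine? And how does each answer depend on the level at which it is evaluated? The saddle point and the two minima that flank it were optimised at B3LYP-D3(BJ)/def2-SVP; the further levels enter as single points on those structures. On conventions, energies are given in electronic energy at B3LYP-D3(BJ)/def2-SVP in the gas phase, unless something else is named, and a barrier is counted from the minimum at the reactant end of the path.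

At the level of the geometries, the step has a barrier in electronic energy above the minimum at the reactant end of the path at B3LYP-D3(BJ)/def2-SVP in the gas phase that comes to 68.4 kcal/mol. For the product, the same treatment yields a 52.7 kcal/mol reaction energy in electronic energy between the minima at the two ends of the path at B3LYP-D3(BJ)/def2-SVP in the gas phase.

The next level in turn changes both the functional and the basis set. There the calculation finds a barrier in electronic energy above the minimum at the reactant end of the path at M06-2X/def2-TZVP//B3LYP-D3(BJ)/def2-SVP in the gas phase that comes to 69.4 kcal/mol. The product side of the path comes with a 51.4 kcal/mol reaction energy in electronic energy between the minima at the two ends of the path at M06-2X/def2-TZVP//B3LYP-D3(BJ)/def2-SVP in the gas phase.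

The third level keeps that basis set and brings in another functional. For the transfer of H7 it returns a barrier in electronic energy above the minimum at the reactant end of the path at ωB97M-V/def2-TZVP//B3LYP-D3(BJ)/def2-SVP in the gas phase that comes to 67.5 kcal/mol. The accompanying value for the product is a 50.6 kcal/mol reaction energy in electronic energy between the minima at the two ends of the path at ωB97M-V/def2-TZVP//B3LYP-D3(BJ)/def2-SVP in the gas phase. As for the displacement against the starting level, going from B3LYP-D3(BJ)/def2-SVP to ωB97M-V/def2-TZVP//B3LYP-D3(BJ)/def2-SVP, in electronic energy in the gas phase, moves the barrier, counted from the minimum at the reactant end of the path, by 0.9 kcal/mol, which counts as about the same.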